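I start with what sits on the reacting atoms. The first molecule is `COC(=O)[CH:1]=[N+:2]=[N-:5]`. C1 carries the ester group and one hydrogen, and it is bonded to N2, which is bonded to N5. The second molecule is `Clc1ccccc1C[C:8]#[CH:9]`. C9 is the bare end of the triple bond and carries one hydrogen. C8 carries the methylene arm with the chlorophenyl ring on it.

Two bonds must form, one at each end of the chain C1, N2, N5. I see two ways to pair the ends. C1 can bond to C9 while N5 bonds to C8, which puts the substituted carbon at nitrogen: `COC(=O)[CH:1]=[N+:2]=[N-:5].Clc1ccccc1C[C:8]#[CH:9]>>COC(=O)[C@@H:1]1[N:2]=[N:5][C:8](Cc2ccccc2Cl)=[CH:9]1`. Or C1 can bond to C8 while N5 bonds to C9, which puts the substituted carbon at carbon: `COC(=O)[CH:1]=[N+:2]=[N-:5].Clc1ccccc1C[C:8]#[CH:9]>>COC(=O)[C@@H:1]1[N:2]=[N:5][CH:9]=[C:8]1Cc1ccccc1Cl`. Either way a ring of five atoms closes. C1-N2 drops to a single bond. The triple bond between C8 and C9 becomes a double bond. In the first product the arm stands on a carbon bonded to N5. In the second it stands on a carbon bonded to C1, right beside the ester-bearing ring atom.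

So the fork is clear, and I keep both branches open. The forecaster reasoned that the larger frontier-orbital coefficient would sit on C9 and that C1 would reach toward it. The forecaster argued that the arm on C8 would press against the ester group on C1 in the other pairing. It thought that a small nitrogen would tolerate the arm easily. The forecaster expected that the substituted carbon at nitrogen path would have the lower barrier.

What follows is electronic energy at ωB97M-V/def2-TZVP on geometries from B3LYP-D3(BJ)/def2-SVP in the gas phase, with each barrier counted from the separated molecules, wherever nothing else is named. On the barriers: the blind forecast that the substituted carbon at nitrogen path would have the lower barrier does not hold: the barrier in electronic energy above the separated molecules at ωB97M-V/def2-TZVP//B3LYP-D3(BJ)/def2-SVP in the gas phase on the substituted carbon at carbon path, 18.6 kcal/mol, and that on the substituted carbon at nitrogen path, 19.5 kcal/mol, are about the same.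

Now I go to the saddle points themselves. Bond orders are Wiberg bond orders in the IAO basis, at B3LYP-D3(BJ)/def2-SVP. In both transition states the reacting atoms form a ring of five atoms, and the carbonyl group on C1 is s-trans. How far along are they? The transition state is early in both paths.

I begin with the substituted carbon at nitrogen path. C1-C9 has covered 31% of the way to its product bond order at the transition state of the substituted carbon at nitrogen path, and N5-C8 has covered 26% of the way to its product bond order. On average the two forming bonds stand at 29% of their change in bond order.

Now the other pairing. C1-C8 has covered 29% of the way to its product bond order at the transition state of the substituted carbon at carbon path, and N5-C9 has covered 28% of the way to its product bond order. At the transition state of the substituted carbon at carbon path, C1-C8 and N5-C9 are about equally far along.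

I set the two side by side, one question at a time. How much bond making has each saddle point done? The mean share of their change in bond order that the two forming bonds have made at the transition state of the substituted carbon at carbon path, 29%, and that at the transition state of the substituted carbon at nitrogen path, 29%, are about the same. How even is it? The synchronicity at the transition state of the substituted carbon at carbon path, 0.98, is larger than that at the transition state of the substituted carbon at nitrogen path, 0.91.

Next I look at the far end of each path, the two ring products. The reaction energy in electronic energy between the separate, relaxed molecules of the two sides at ωB97M-V/def2-TZVP//B3LYP-D3(BJ)/def2-SVP in the gas phase on the substituted carbon at carbon path, -50.0 kcal/mol, and that on the substituted carbon at nitrogen path, -49.1 kcal/mol, are about the same.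

Back to the barriers, and I commit to what they allow. The barrier in electronic energy above the separated molecules at ωB97M-V/def2-TZVP//B3LYP-D3(BJ)/def2-SVP in the gas phase of the substituted carbon at nitrogen path and that of the substituted carbon at carbon path lie 0.9 kcal/mol apart, which counts as about the same. The substituted carbon at carbon path and the substituted carbon at nitrogen path lie too close to name a winner.

One check remains: what does the method behind the geometries give? The barrier in electronic energy above the separated molecules at B3LYP-D3(BJ)/def2-SVP in the gas phase on the substituted carbon at nitrogen path, 14.4 kcal/mol, is higher than that on the substituted carbon at carbon path, 13.0 kcal/mol.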